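Let's begin at the reactant end of the path, with the ring exactly as drawn. You have the whole step in front of you: `C[C:9]1(C)[CH:1]=[C:2](c2ccoc2)[CH:4]=[CH:8][S:7]1>>C[C:9](C)=[CH:1]/[C:2](c1ccoc1)=[CH:4]\[CH:8]=[S:7]`. Read the left side atom by atom. The ring has six members: S7, C9, C1, C2, C4 and C8. S7 is the sulfur, bonded to C8 and to C9. C9 is the saturated ring carbon, and it carries two methyl groups. C1 and C2 share a double bond, and C4 and C8 share another. C2 also carries the furan ring, which is drawn alike on both sides of the arrow.

The step drawn here, read from left to right, is a six-electron ring opening of a 2H-thiopyran, in which the bond from sulfur to the saturated ring carbon breaks, to an open-chain thiocarbonyl compound with a cis middle double bond.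

Now set the two sides against each other, bond by bond. S7-C9 breaks. C9-C1 rises to a double bond, and so do C2-C4 and S7-C8. C1-C2 drops to a single bond, and so does C4-C8. No atom joins the molecule and none leaves it. The two methyl groups stand on C9 at one end of the open chain, S7 stands at the other end, and the furan ring stays on C2. You now know which bonds have to change. What the drawing leaves open is how the change runs and what it costs.

Two conventions come next. The level here is B3LYP-D3(BJ)/def2-SVP in the gas phase and the kind of energy electronic energy, save where another is named; a barrier is measured from the minimum at the reactant end of the path. Bond orders are Wiberg bond orders in the IAO basis and charges are IAO charges.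

Keep your eye on S7-C9, the bond that breaks. Where along the stretch does it reach the middle of its change? S7-C9 reaches half of its change at 49% of the stretch of the path in which the bonds change. Look next at the same two atoms, S7 and C9. The point at 51% of the stretch of the path in which the bonds change has an electronic energy at B3LYP-D3(BJ)/def2-SVP in the gas phase of 20.2 kcal/mol above the minimum at the reactant end of the path, with 2.48 Å for S7-C9 (bond order 0.46).

Where does the transition state lie? 66% of the stretch of the path in which the bonds change lies before the transition state. And by the other measure, how far has the bond change come there? Judged by how far the bond change has come at the transition state, 73% (under 40% early, over 60% late), the transition state is late; the per cent of the stretch says where it lies on the way, which is another measure. The path has a single stage.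

How high is the climb? The calculation gives a barrier of 21.1 kcal/mol above the minimum at the reactant end of the path, in electronic energy at B3LYP-D3(BJ)/def2-SVP in the gas phase. Beside it stands a barrier of 29.6 kcal/mol above the minimum at the reactant end of the path, in electronic energy at ωB97M-V/def2-TZVP//B3LYP-D3(BJ)/def2-SVP in the gas phase.

Take S7-C9 once more. The point at 76% of the stretch of the path in which the bonds change has an electronic energy at B3LYP-D3(BJ)/def2-SVP in the gas phase of 20.9 kcal/mol above the minimum at the reactant end of the path, with 2.73 Å for S7-C9 (bond order 0.18). At 76% of that stretch the path is not yet at its end: the energy there lies 4.5 kcal/mol above the minimum at the product end of the path. The step carries a reaction energy between the minima at the two ends of the path, in electronic energy at B3LYP-D3(BJ)/def2-SVP in the gas phase that comes to 16.4 kcal/mol.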